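`C[B:6](C)[C@H:4]1[CH:5]=[CH:9][CH:2]=[C:7]1C1CC1>>C[B:6](C)[C@@H:5]1[CH:4]=[C:7](C2CC2)[CH:2]=[CH:9]1`

`C[B:6](C)[C@H:4]1[CH:5]=[CH:9][CH:2]=[C:7]1c1cc(F)cc(F)c1>>C[B:6](C)[C@@H:5]1[CH:4]=[C:7](c2cc(F)cc(F)c2)[CH:2]=[CH:9]1`

Read from left to right, both reactions drawn here are of one class: each is a [1,5]-sigmatropic shift of a boryl group around a cyclopentadiene ring.

What stays the same in both reactions is the ring and the boron. Each starting molecule has a five-membered carbon ring with two double bonds and one saturated ring carbon, and that saturated carbon carries a boron atom with two methyl groups on it. Going round the ring, the atoms are C4, C5, C9, C2 and C7, and C7 closes back onto C4. C4 is the saturated carbon and bears B6; the double bonds are C5-C9 and C2-C7.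

In the cyclopropyl member and the 3,5-difluorophenyl member alike, B6-C5 forms and B6-C4 breaks. The boron ends up on the neighbouring ring carbon. The double bonds of the ring change places: C4-C7 rises to a double bond and C9-C2 rises to a double bond, while C5-C9 drops to a single bond and C2-C7 drops to a single bond.

The one group that differs stands on C7: a cyclopropyl group in the cyclopropyl member, a 3,5-difluorophenyl group in the 3,5-difluorophenyl member. C7 takes part in neither B6-C5 nor B6-C4. It is bonded to C4, the carbon that gives up boron, so the group sits next to a reacting atom, and C4 in turn is bonded to C5.

Each product is again a cyclopentadiene, an isomer of its starting molecule, with C5 as the saturated ring carbon carrying B6 and its two methyl groups. C7 keeps its group.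

For either member a barrier is the height above the reactant at its lowest located minimum; the numbers compared are electronic energies in the gas phase; both levels are asked on one set of geometries, optimised at B3LYP-D3(BJ)/def2-SVP; a gap is called only where it is larger than 1.0 kcal/mol.

At M06-2X/def2-TZVP, the cyclopropyl member has a barrier of 2.2 kcal/mol and the 3,5-difluorophenyl member one of 3.4 kcal/mol; the cyclopropyl member's is the lower by 1.2 kcal/mol.

At ωB97M-V/def2-TZVP the barrier is 3.0 kcal/mol for the cyclopropyl member and 4.0 kcal/mol for the 3,5-difluorophenyl member; with 1.0 kcal/mol between the two, the barriers are too close to call.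

Going from M06-2X/def2-TZVP to ωB97M-V/def2-TZVP, the barrier of the cyclopropyl member moves by +0.8 kcal/mol, that of the 3,5-difluorophenyl member by +0.6 kcal/mol; the gap, the 3,5-difluorophenyl member's barrier less the cyclopropyl member's, goes from +1.2 kcal/mol to +1.0 kcal/mol: a move of 0.2 kcal/mol.

With 71 pairs of 53 reactions of this class counted, by size, the median move is 0.8 kcal/mol for a barrier and 0.2 kcal/mol for a gap, and eight gaps of ten move by 0.3 kcal/mol or less; among the 37 pairs with a called gap at M06-2X/def2-TZVP the order is the same at ωB97M-V/def2-TZVP for 33, the other way round for none and too close to call for 4; the count holds this pair too.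

For a further pair of this class, the gap at ωB97M-V/def2-TZVP is estimated as the gap at M06-2X/def2-TZVP, plus or minus 0.3 kcal/mol in eight cases of ten; against a gap's 0.2 kcal/mol, a barrier's own median move is 0.8 kcal/mol: twice as much or more; how true either level is lies outside these numbers.

With 0.2 kcal/mol, the move of this pair's gap lies within the 0.3 kcal/mol that eight of ten keep; the order of the two is called at M06-2X/def2-TZVP and too close to call at ωB97M-V/def2-TZVP.

How often such an estimate holds was counted on some computed cases of the class; for further cases it may hold less often.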